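Two building blocks stand at the reactant end of the path, an azide with a vinyl group and an alkyne with a ring on it. Here is the whole step as drawn: `C=C[N:9]=[N+:1]=[N-:4].C1COC([C:6]#[CH:2])O1>>C=C[n:9]1[n:1][n:4][c:6](C2OCCO2)[cH:2]1`. The step drawn here, read from left to right, is a 1,3-dipolar cycloaddition of an azide to an alkyne.

Read the left side the way any pair of starting materials gets read: what is joined to what. The azide is a chain of three nitrogens, N9, N1 and N4. N9 carries the vinyl group, N1 has the formal plus charge, and N4 has the formal minus charge. The alkyne has two carbons, C2 and C6, joined by the triple bond. C2 is the terminal carbon and carries the hydrogen. C6 carries the other group of that molecule, a five-membered ring with two oxygens in it. The drawing changes nothing in that ring.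

Now the right side. Two bonds form, N9-C2 and N4-C6, and no bond is drawn as breaking. The product holds a new five-membered ring with three nitrogens and two carbons. Walking round it, the atoms are N9, N1, N4, C6 and C2. The vinyl group stays on N9, the oxygen ring stays on C6, and the hydrogen stays on C2. So the drawing fixes the pairing: N4 with C6, and N9 with C2.

Two ground rules for the numbers: energies are given in electronic energy at B3LYP-D3(BJ)/def2-SVP in the gas phase and a barrier is counted from the complex of the two partners, unless something else is named; bond orders are Wiberg bond orders in the IAO basis.

Put a ruler on the gaps N9-C2 and N4-C6 in the calculation: the point at 3% of the stretch of the path in which the bonds change has an electronic energy at B3LYP-D3(BJ)/def2-SVP in the gas phase of 14.1 kcal/mol above the complex of the two partners, with 2.46 Å for N9-C2 (bond order 0.08), 2.53 Å for N4-C6 (0.07). Along the path the bonds change in one stage.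

Where does the transition state lie? The transition state comes at 32% of the stretch of the path in which the bonds change. How high is that pass? The calculation puts the climb at a 19.5 kcal/mol barrier above the complex of the two partners, in electronic energy at B3LYP-D3(BJ)/def2-SVP in the gas phase. Next to it stands a 24.2 kcal/mol barrier above the complex of the two partners, in electronic energy at ωB97M-V/def2-TZVP//B3LYP-D3(BJ)/def2-SVP in the gas phase.

How far have the two new bonds come at the transition state? The two forming bonds have made 22% of their change in bond order at the transition state, on average: by that measure (under 40% early, over 60% late) it is early; where it lies on the way, in per cent of the stretch, is another measure.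

Now the ruler goes back on N9-C2 and N4-C6: the point at 32% of the stretch of the path in which the bonds change has an electronic energy at B3LYP-D3(BJ)/def2-SVP in the gas phase of 19.5 kcal/mol above the complex of the two partners, with 2.23 Å for N9-C2 (bond order 0.26), 2.14 Å for N4-C6 (0.30).

The point at 32% of that stretch is not the path's end: its energy stands 87.7 kcal/mol above the minimum at the product end of the path. The whole path carries a reaction energy of -68.2 kcal/mol between the minima at the two ends of the path, in electronic energy at B3LYP-D3(BJ)/def2-SVP in the gas phase.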